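The drawn structure is `c1c(C(=O)Nc2c3[CH2:1][N:5]([C:2](=[O:4])[N:7]4CCN(C)C[CH2:6]4)[C:3](c3[nH]n2)(C)C)ccc(F)c1`. At one end lies a benzene ring carrying fluorine, and an amide link joins it to a pyrazole. That pyrazole is fused to a five-membered ring containing N5. Inside this ring, N5 is bonded to the methylene C1 and to C3, a quaternary carbon bearing two methyl groups. Outside the ring, N5 is bonded to the carbonyl carbon C2, which also holds O4 and N7. N7 belongs to a piperazine ring with a methyl group on its far nitrogen, and C6 is one of the ring methylenes beside N7. The moving part is the bond C2-N5. No bond forms or breaks: this is a turn about the bond from carbon to nitrogen in a urea. A forecast from the drawing alone came first, and a calculation followed. Energies and coordinates come from a neural network potential named OrbMol v2.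

The forecaster began with the unequal neighbours of N5, a slim methylene at C1 and a quaternary carbon at C3 with its two methyl groups. With C1 beside O4 at the start, C3 was pushed toward N7 and C6, and the methyls straddling the urea plane were judged to clash with the piperazine ring, forcing the urea to twist and N7 to pyramidalise. The end, with the gem-dimethyl carbon flanking the small oxygen and the methylene facing the piperazine, was therefore taken to be clearly more stable, and the energy change was forecast to be negative. The barrier was judged modest, as a carbonyl shared between two nitrogen donors left each carbon-nitrogen bond with less double-bond character than in an amide. Crossing was thought to lose the donation from N5, yet stronger donation from N7 and the strain already present at the start were taken to offset part of that loss. At the transition state, the forecaster reasoned, N5 would pyramidalise, its lone pair would leave the carbonyl system, and the axis would stretch toward a single-bond value.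

The potential mimics ωB97M-V/def2-TZVPD. C1 and C3 trade places: C1 is on the side of O4 at the outset, C3 at the finish. The torsion angle O4-C2-N5-C1 runs from about 15° through 71° at the top to about 155°, and the torsion O4-C2-N5-C3 moves from about -120° through -63° at the top to about -5°. At the top both groups on N5 lean toward O4, one on each face of the carbonyl plane. C2-N5 moves from 1.39 Å at the outset to 1.43 Å at the top and to 1.37 Å at the finish. For the axis at the transition state the forecast stood at 1.44 Å, 0.01 Å too long. At the outset the total of the bond angles around N5 is 346°, at the top about 345°, at the finish 357°. C2-O4 stays at 1.22 Å throughout. At the top the departure from flat about N7-C2 comes to about 5°; it is about 10° at the outset and about 15° at the finish.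

The energies come next. Gas-phase electronic energy is meant, counted from the starting minimum. The path crosses a saddle point 3.1 kcal/mol above the start. One initial conformer underlies the barrier. For the barrier the forecast came to 8.0 kcal/mol, 4.9 kcal/mol too high. The step ends 4.0 kcal/mol below its start, which leaves a barrier of 7.1 kcal/mol for the way back. For the end minus the start the guess stood at -3.0 kcal/mol, 1.0 kcal/mol too high. Only one of the two ways over the top was computed.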